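`C=C1O[C:1]2(O)[CH2:8][C:3]12[OH:4]`

Making C1-O4 and breaking C1-C8 and C3-O4 in `C=C1O[C:1]2(O)[CH2:8][C:3]12[OH:4]>>C=C1O[C:1](O)([OH:4])[C:3]1=[CH2:8]`: what barrier does this step carry, and where does it stand among the steps of its class? In this step a carbon-oxygen bond forms, a carbon-carbon bond breaks, a carbon-oxygen bond breaks and a carbon-carbon single bond becomes a double bond; the steps of its class, steps that start from one molecule, taken from two public data sets and computed anew, all share this pattern of bonds between the same elements. For the class it counts which bonds change and which of them share an atom, nothing else in the molecule; no member has more than 10 non-hydrogen atoms. The reactant `C=C1O[C:1]2(O)[CH2:8][C:3]12[OH:4]` is a fused bicycle of five ring atoms. A three-membered carbon ring of C1, C8 and C3 shares the bonded pair C1 and C3 with a four-membered ring that also holds a ring oxygen and an unlabelled carbon. That unlabelled carbon is bonded to C3 and carries an exocyclic methylene group, and the ring oxygen is bonded to C1. C1 bears a hydroxyl group besides the ring oxygen, C3 bears the hydroxyl group of O4, and C8 is a methylene carbon bridging C1 and C3. C3-O4 breaks and C1-O4 forms, which places the hydroxyl group of O4 on C1. C1-C8 breaks, which opens the three-membered ring, and C3-C8 rises to a double bond. At the saddle point the reacting atoms C1, O4, C3 and C8 form a ring of four atoms. In the product `C=C1O[C:1](O)([OH:4])[C:3]1=[CH2:8]`, a four-membered ring with two exocyclic methylene groups, C1 bears two hydroxyl groups. Barriers from the minimum at the reactant end of the path, in electronic energy, in the gas phase, on geometries optimised at B3LYP-D3(BJ)/def2-SVP. This step's barrier reads 52.6 kcal/mol at B3LYP-D3(BJ)/def2-SVP and 55.0 kcal/mol at ωB97M-V/def2-TZVP, a move by +2.4 kcal/mol. The 343 steps of its class computed alike show +3.6 kcal/mol in the median for that change, eight of ten between +0.9 kcal/mol and +6.6 kcal/mol: this step lies inside that span. Take the barrier at B3LYP-D3(BJ)/def2-SVP of a next step computed alike and add the median of its class; the barrier at ωB97M-V/def2-TZVP should lie within 3.0 kcal/mol of that: it held in eight of ten or more of these steps. This step's own two misses: 2.4 kcal/mol with nothing added, 1.2 kcal/mol with the median added (56.2 kcal/mol against 55.0 kcal/mol); the second is within the allowance. This step is one of the 343 steps counted.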